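`c1ccc([N+:7](=[CH2:3])[O-:6])cc1.N#CC[CH:5]=[CH2:4]>>N#CC[C@@H:5]1[O:6][N:7](c2ccccc2)[CH2:3][CH2:4]1`

`CC[N+:7](=[CH2:3])[O-:6].N#CC[CH:5]=[CH2:4]>>CC[N:7]1[CH2:3][CH2:4][C@@H:5](CC#N)[O:6]1`

Read from left to right, both reactions drawn here are of one class: each is a 1,3-dipolar cycloaddition of a nitrone to an alkene.

Notes to self. One change between the two drawings: the group on N7 is a phenyl ring in the phenyl member and an ethyl group in the ethyl member; every other atom is the same in both. Each dipole is a nitrone: C3 is a methylene carbon doubly bonded to N7, N7 carries a positive formal charge, and O6, singly bonded to N7, carries a negative one. The partner is the same molecule in both members: a terminal alkene with C4 as its methylene end and C5 as the carbon bearing the cyanomethyl group. Two bonds form: C3-C4 and O6-C5. No bond breaks outright. C3-N7 drops to a single bond, and C4-C5 drops to a single bond. The varied group sits on N7, the middle atom of the dipole. N7 takes on no new neighbour and parts with none, and it is bonded directly to C3 and O6, the two dipole atoms that take new bonds. Each product is a saturated five-membered ring of O6, N7, C3, C4 and C5, with no formal charges. The cyanomethyl group stays on C5, and N7 keeps its phenyl or ethyl group.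

The zero of both barriers is the separated molecules; the numbers compared are electronic energies at B3LYP-D3(BJ)/def2-SVP; each structure is the one optimised in the gas phase, and the solvent model is laid on it by a single point; no lower barrier is named where the two lie within 1.0 kcal/mol.

For the phenyl member the barrier in the gas phase is 2.2 kcal/mol, for the ethyl member it is 5.7 kcal/mol; the gap is 3.5 kcal/mol, and the lower barrier is the phenyl member's.

In a conductor-like polarizable continuum model of toluene, the phenyl member has a barrier of 3.8 kcal/mol and the ethyl member one of 8.0 kcal/mol; between the two lies a gap of 4.2 kcal/mol, the phenyl member being the lower.

The phenyl member's barrier moves by +1.6 kcal/mol from the gas phase to the conductor-like model of toluene, the ethyl member's by +2.3 kcal/mol; the gap, the ethyl member's barrier less the phenyl member's, goes from +3.5 kcal/mol to +4.2 kcal/mol: a move of 0.7 kcal/mol.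

For the 161 pairs counted in this class, which 208 reactions make up, 1.5 kcal/mol is the median size of a barrier's move and 0.2 kcal/mol that of a gap's; eight of ten gaps move by 0.5 kcal/mol or less; among the 97 pairs with a called gap in the gas phase the order is the same in the conductor-like model of toluene for 87, the other way round for none and too close to call for 10; the count holds this pair too.

For a further pair of this class, the gap in the gas phase stands for the gap in the conductor-like model of toluene, give or take 0.5 kcal/mol in eight cases of ten; a single barrier is another matter: its median move, 1.5 kcal/mol, is at least twice the gap's, 0.2 kcal/mol; what is counted is how the change of medium carries through a pair, not the error of the continuum model.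

With 0.7 kcal/mol, the move of this pair's gap lies beyond the 0.5 kcal/mol that eight of ten keep; and the order stands: the lower barrier is the phenyl member's in the gas phase and in the conductor-like model of toluene.

How often such an estimate holds was counted on some computed cases of the class; for further cases it may hold less often.

Each member's transition state is the endo one; the exo paths are not compared here.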